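`N#CC[N:8]=[N+:2]=[N-:3].C[C:7]#[C:1]C#N`

How does the barrier for this azide adding to an alkyne move when the group on C1 is changed?

Let us begin with the drawings, as they already tell you a good deal. Take the cyano member as the model: `N#CC[N:8]=[N+:2]=[N-:3].C[C:7]#[C:1]C#N>>C[c:7]1[n:8](CC#N)[n:2][n:3][c:1]1C#N`. The azide `N#CC[N:8]=[N+:2]=[N-:3]` is the same in all five members. Its N8 carries a methylene, and that methylene carries a cyano group. N3 is the terminal nitrogen of the azide. On the alkyne side, every partner has a methyl group on C7, and the group on C1 is what varies. The five alkynes are `CC#CC#N`, `CC#CCOC` and `CC#CCO`, then `CC#COC` and `CC#CCC`.

Now look at what touches C1. In the methoxy member an oxygen sits directly on that carbon. In the hydroxymethyl and methoxymethyl members a methylene stands between C1 and the oxygen. The ethyl member also has a methylene on C1, with a methyl group attached to it and no oxygen at all. The cyano member has the carbon of a cyano group on C1, and that carbon is triple-bonded to nitrogen. Three of the five members therefore present a methylene to the reacting carbon, and two present something else.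

The reaction itself is common to all of them. Two new bonds form, N8-C7 and N3-C1. In each product, C7 and C1 sit in a five-membered ring with N8, N2 and N3.

Before any numbers, let me tell you what a forecaster expected from the structures alone. The forecaster reasoned that an azide can meet both kinds of alkyne, and that strongly electron-poor and strongly electron-rich alkynes would both react faster than plain dialkyl ones. The cyano group should lower the empty orbital of the alkyne and make C7 electrophilic, and N8 should find a good match there. That member was expected to have the lowest barrier of the five. The methoxy member was expected second: its oxygen should open the complementary channel, but the gain should be smaller with N3 bonding to the oxygen-bearing C1. Hydroxymethyl and methoxymethyl should come next, with a mild pull from an oxygen one carbon away. The forecaster thought that the free hydroxyl could also attract the azide nitrogens. It judged that hydroxymethyl would sit a little below methoxymethyl. The ethyl member should have the highest barrier, with no electronic activation in either direction.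

Now we need energies. What follows is electronic energy at ωB97M-V/def2-TZVP on geometries from B3LYP-D3(BJ)/def2-SVP in the gas phase wherever nothing else is named, with each barrier counted from the complex of the two partners.

On the barriers themselves: the blind forecast that the barriers would rise in the order the cyano member, the methoxy member, the hydroxymethyl member, the methoxymethyl member and the ethyl member does not hold: in rising order of the barrier in electronic energy above the complex of the two partners at ωB97M-V/def2-TZVP//B3LYP-D3(BJ)/def2-SVP in the gas phase: the methoxymethyl member, 22.5 kcal/mol, and the hydroxymethyl member, 22.9 kcal/mol, and the ethyl member, 23.3 kcal/mol, about the same; the cyano member, 26.2 kcal/mol; the methoxy member, 28.6 kcal/mol. Between the members lies a range of 6.1 kcal/mol between the lowest and the highest value of the barrier in electronic energy above the complex of the two partners at ωB97M-V/def2-TZVP//B3LYP-D3(BJ)/def2-SVP in the gas phase in the series. Alongside it stands a range of 5.6 kcal/mol between the lowest and the highest value of the barrier in electronic energy above the complex of the two partners at B3LYP-D3(BJ)/def2-SVP in the gas phase in the series.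

A natural next step is to look at the two ends of each path, one member at a time. For the cyano alkyne the calculation arrives at a reaction energy for the cyano member of -66.2 kcal/mol in electronic energy between the minima at the two ends of the path at ωB97M-V/def2-TZVP//B3LYP-D3(BJ)/def2-SVP in the gas phase. Next to it stands a reaction energy for the methoxymethyl member of -71.3 kcal/mol in electronic energy between the minima at the two ends of the path at ωB97M-V/def2-TZVP//B3LYP-D3(BJ)/def2-SVP in the gas phase. Then comes a reaction energy for the hydroxymethyl member of -70.5 kcal/mol in electronic energy between the minima at the two ends of the path at ωB97M-V/def2-TZVP//B3LYP-D3(BJ)/def2-SVP in the gas phase. The oxygen-bearing alkyne gives a reaction energy for the methoxy member of -76.4 kcal/mol in electronic energy between the minima at the two ends of the path at ωB97M-V/def2-TZVP//B3LYP-D3(BJ)/def2-SVP in the gas phase. The ethyl alkyne gives a reaction energy for the ethyl member of -69.9 kcal/mol in electronic energy between the minima at the two ends of the path at ωB97M-V/def2-TZVP//B3LYP-D3(BJ)/def2-SVP in the gas phase.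

Does the reaction energy go along with the barrier here?

Among the five members, in four of the seven pairs that differ in both, the lower barrier in electronic energy above the complex of the two partners at ωB97M-V/def2-TZVP//B3LYP-D3(BJ)/def2-SVP in the gas phase goes with the higher reaction energy between the minima at the two ends of the path, in the other three with the lower: the two do not go one way together.

Next, the transition states themselves. The charges are IAO charges and the bond orders are of Wiberg's kind, in the IAO basis, at B3LYP-D3(BJ)/def2-SVP. The transition state is early in all five members.

Look at each forming bond across the series. For the forming bond at the methyl-bearing carbon, in rising order of the length of N8-C7 at the transition state: the cyano member, 2.12 Å; the methoxy member, 2.27 Å, and the ethyl member, 2.28 Å, and the methoxymethyl member, 2.28 Å, and the hydroxymethyl member, 2.29 Å, about the same. For the forming bond at the varied carbon, in rising order of the length of N3-C1 at the transition state: the ethyl member, 2.14 Å, and the methoxymethyl member, 2.14 Å, and the hydroxymethyl member, 2.15 Å, about the same; the cyano member, 2.26 Å, and the methoxy member, 2.26 Å, about the same.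

Two members deserve a closer look. In the optimised structure, N3-C1 at the transition state of the cyano member, 2.26 Å, is longer than N8-C7, 2.12 Å. By the measure of progress, at the transition state of the cyano member, N8-C7 and N3-C1 are about equally far along. Turning to the oxygen-bearing alkyne, N8-C7 at the transition state of the methoxy member, 2.27 Å, and N3-C1, 2.26 Å, are about the same. Its progress reads in the same terms: N3-C1 and N8-C7 are about equally far along at the transition state of the methoxy member.

Then come the charges, which let us compare the members atom by atom. At the azide end, in rising order of the charge on N3 at the transition state: the hydroxymethyl member, -0.16 e, and the methoxy member, -0.16 e, and the ethyl member, -0.14 e, and the methoxymethyl member, -0.14 e, about the same; the cyano member, -0.09 e. Now the alkyne carbon that carries the methyl group: in rising order of the charge on C7 at the transition state: the methoxy member, -0.08 e; the ethyl member, -0.01 e, and the methoxymethyl member, 0.00 e, and the hydroxymethyl member, 0.01 e, about the same; the cyano member, 0.06 e.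

Does the charge on C7 go along with the barrier?

Among the five members, in four of the seven pairs that differ in both, the lower barrier in electronic energy above the complex of the two partners at ωB97M-V/def2-TZVP//B3LYP-D3(BJ)/def2-SVP in the gas phase goes with the more positive charge on C7 at the transition state, in the other three with the more negative: the two do not go one way together.

Next, the alkyne carbon that carries the varied group: in rising order of the charge on C1 at the transition state: the cyano member, -0.12 e; the hydroxymethyl member, -0.08 e, and the methoxymethyl member, -0.08 e, about the same; the ethyl member, -0.05 e; the methoxy member, 0.10 e.

And does the charge on C1 go along with the barrier?

Among the five members, in four of the seven pairs that differ in both, the lower barrier in electronic energy above the complex of the two partners at ωB97M-V/def2-TZVP//B3LYP-D3(BJ)/def2-SVP in the gas phase goes with the more negative charge on C1 at the transition state, in the other three with the more positive: the two do not go one way together.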